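Start with what the drawing shows. In the diene `C[C:9]([CH:6]=[CH2:4])=[CH2:5]`, C9 carries a methyl group, C6 carries only hydrogen, and C4 and C5 are the two methylene ends. In the alkene partner `COC(=O)[C:2](Cl)=[CH2:1]`, C2 holds both a chlorine atom and a methyl ester group, and C1 is a plain methylene carbon. The product `COC(=O)[C@@:2]1(Cl)[CH2:5][C:9](C)=[CH:6][CH2:4][CH2:1]1` is a six-membered carbocycle in which C2 has become a stereocentre.

Which bonds must change to get there? C4-C1 forms and C5-C2 forms. C6-C9 rises to a double bond. C4-C6 drops to a single bond, C9-C5 drops to a single bond and C1-C2 drops to a single bond. At the saddle point the reacting atoms form a ring of six atoms; the diene is s-cis there and the approach is exo.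

What has to be settled before any energy means anything? A convention: what follows is electronic energy at B3LYP-D3(BJ)/def2-SVP in the gas phase wherever nothing else is named, with each barrier counted from the separated molecules. The saddle point and the minima on both sides were optimised at B3LYP-D3(BJ)/def2-SVP; each other level is a single point on those structures.

How high is the barrier at the geometry's own level? The optimised structures yield a 10.7 kcal/mol barrier in electronic energy above the separated molecules at B3LYP-D3(BJ)/def2-SVP in the gas phase.

What does the same quantity look like elsewhere? Without the dispersion term and in the same basis set, the calculation finds a 21.0 kcal/mol barrier in electronic energy above the separated molecules at B3LYP/def2-SVP//B3LYP-D3(BJ)/def2-SVP in the gas phase. A second single point brings a 21.2 kcal/mol barrier in electronic energy above the separated molecules at B3LYP/6-31G(d)//B3LYP-D3(BJ)/def2-SVP in the gas phase. Next comes a 14.2 kcal/mol barrier in electronic energy above the separated molecules at M06-2X/6-31G(d)//B3LYP-D3(BJ)/def2-SVP in the gas phase. The two remaining levels return a 17.6 kcal/mol barrier in electronic energy above the separated molecules at ωB97X-D/6-311+G(d,p)//B3LYP-D3(BJ)/def2-SVP in the gas phase and a 19.4 kcal/mol barrier in electronic energy above the separated molecules at ωB97X-D/def2-TZVP//B3LYP-D3(BJ)/def2-SVP in the gas phase.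

What about the reaction energy? At the geometry's own level the ring closure has a -50.1 kcal/mol reaction energy in electronic energy between the separate, relaxed molecules of the two sides at B3LYP-D3(BJ)/def2-SVP in the gas phase. The single points provide a -41.1 kcal/mol reaction energy in electronic energy between the separate, relaxed molecules of the two sides at B3LYP/def2-SVP//B3LYP-D3(BJ)/def2-SVP in the gas phase and a -40.8 kcal/mol reaction energy in electronic energy between the separate, relaxed molecules of the two sides at B3LYP/6-31G(d)//B3LYP-D3(BJ)/def2-SVP in the gas phase. Then there is a -54.7 kcal/mol reaction energy in electronic energy between the separate, relaxed molecules of the two sides at M06-2X/6-31G(d)//B3LYP-D3(BJ)/def2-SVP in the gas phase. The list closes with a -51.5 kcal/mol reaction energy in electronic energy between the separate, relaxed molecules of the two sides at ωB97X-D/6-311+G(d,p)//B3LYP-D3(BJ)/def2-SVP in the gas phase and a -48.7 kcal/mol reaction energy in electronic energy between the separate, relaxed molecules of the two sides at ωB97X-D/def2-TZVP//B3LYP-D3(BJ)/def2-SVP in the gas phase.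

How does each barrier stand against that of the geometry's own level? As for the dispersion term, at B3LYP-D3(BJ)/def2-SVP, in electronic energy, the D3(BJ) dispersion term lowers the barrier, counted from the separated molecules, by 10.3 kcal/mol. Going from B3LYP-D3(BJ)/def2-SVP to B3LYP/6-31G(d)//B3LYP-D3(BJ)/def2-SVP, in electronic energy in the gas phase, raises the barrier, counted from the separated molecules, by 10.4 kcal/mol. Going from B3LYP-D3(BJ)/def2-SVP to M06-2X/6-31G(d)//B3LYP-D3(BJ)/def2-SVP, in electronic energy in the gas phase, raises the barrier, counted from the separated molecules, by 3.4 kcal/mol. Going from B3LYP-D3(BJ)/def2-SVP to ωB97X-D/6-311+G(d,p)//B3LYP-D3(BJ)/def2-SVP, in electronic energy in the gas phase, raises the barrier, counted from the separated molecules, by 6.8 kcal/mol. Going from B3LYP-D3(BJ)/def2-SVP to ωB97X-D/def2-TZVP//B3LYP-D3(BJ)/def2-SVP, in electronic energy in the gas phase, raises the barrier, counted from the separated molecules, by 8.6 kcal/mol.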